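`FC(F)c1cccc[c:1]1[N+:5]#[C-:3]`

One bond has to be made and one broken, C1-C3 and C1-N5 respectively, in `FC(F)c1cccc[c:1]1[N+:5]#[C-:3]>>FC(F)c1cccc[c:1]1[C:3]#[N:5]`. The step drawn here, read from left to right, is a rearrangement of an isocyanide to a nitrile. The reactant `[C-:3]#[N+:5][c:1]1ccccc1C(F)F` is a benzene ring with two substituents on neighbouring ring carbons. C1 carries the isocyano group through N5, and the ring carbon next to C1 carries a difluoromethyl group, whose carbon bears two fluorine atoms and one hydrogen. The other four ring carbons each bear one hydrogen. N5 has two neighbours, C1 and C3, and is drawn with a formal positive charge. C3 is terminal: its single neighbour is N5, to which it is joined by a triple bond, and it is drawn with a formal negative charge. These two charges stand on adjacent atoms and cancel, so the molecule as a whole is neutral. In the step, C1 stays in the ring and keeps both of its ring neighbours; what changes at this atom is the group's point of attachment. C1-N5 breaks and C1-C3 forms, while the two atoms of the group stay joined to each other. No bond of the ring and no bond of the difluoromethyl group is among those that change, and both substituents remain on neighbouring ring carbons. Reactant and product contain the same atoms, so the two are isomers. In the product `[N:5]#[C:3][c:1]1ccccc1C(F)F`, C1 now bears C3, C3 bears a triple bond to the terminal N5, and neither atom of the group is drawn with a formal charge. The geometries come from B3LYP-D3(BJ)/def2-SVP; the barriers, electronic energies in the gas phase, count from the reactant at its lowest located minimum. 41.6 kcal/mol at B3LYP/def2-SVP, 41.8 kcal/mol at B3LYP-D3(BJ)/def2-SVP: this step's barrier moves by +0.2 kcal/mol between the two. For that change the class's median is +0.2 kcal/mol over 192 steps computed alike; eight of ten lie between -0.1 kcal/mol and +0.4 kcal/mol; this step lies inside that span. Between B3LYP/def2-SVP and B3LYP-D3(BJ)/def2-SVP the class's median move is small, +0.2 kcal/mol: on a next step of this class computed alike it is the allowance that counts: 0.3 kcal/mol around the barrier at B3LYP/def2-SVP with the median added, as in eight of ten or more of these steps. For this step too the sum came within the allowance: 41.8 kcal/mol, 0.0 kcal/mol from its barrier at B3LYP-D3(BJ)/def2-SVP.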